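`CC(C)C[C@@H:2](C)[C:3](=O)[N:7]=[N+:4]=[N-:9]`

Student: Which bonds change when this acyl azide gives off nitrogen, and how much does its barrier depend on the kind of calculation used?

Tutor: Start with what stands around the reacting atoms. C2 is a stereocentre carrying a hydrogen, a methyl group, an isobutyl chain and the carbonyl carbon C3. C3 carries its oxygen and the azide chain, whose three nitrogens run N7, N4, N9. N7 is the atom bonded to C3, N4 in the middle has a formal positive charge, and N9 at the end has a formal negative charge. The reaction as drawn runs `CC(C)C[C@@H:2](C)[C:3](=O)[N:7]=[N+:4]=[N-:9]>>CC(C)C[C@@H:2](C)[N:7]=[C:3]=O.[N:4]#[N:9]`. As drawn, from left to right, this step is a Curtius rearrangement.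

The reactant is one molecule, and the products are two: an isocyanate and a molecule of nitrogen. Two bonds break: C2-C3, which holds the alkyl carbon on the carbonyl carbon, and N7-N4, which holds N7 to the other two nitrogens. One bond forms: C2-N7, between that alkyl carbon and N7. C3-N7, a single bond in the reactant, rises to a double bond, and N4-N9, a double bond in the reactant, rises to a triple bond. N4 and N9 leave as a neutral molecule, and the drawn products carry no formal charges. C3 now bears two double bonds, one to N7 and one to its oxygen. C2 keeps its hydrogen, its methyl group and its chain, and it now bears N7 in the place of C3, with the same stereo mark in both drawings.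

Both barriers are electronic energies in the gas phase, counted from the reactant at its lowest located minimum, on geometries from B3LYP-D3(BJ)/def2-SVP. From M06-2X/def2-TZVP to ωB97M-V/def2-TZVP this step's barrier goes from 29.5 kcal/mol to 25.8 kcal/mol: by -3.7 kcal/mol. For that change the class's median is -3.8 kcal/mol over 203 steps computed alike; eight of ten lie between -4.3 kcal/mol and -3.4 kcal/mol; this step lies inside that span. For a next step of this class computed alike: add the class's median to the barrier at M06-2X/def2-TZVP and allow for 0.5 kcal/mol: so near the sum came to the barrier at ωB97M-V/def2-TZVP in eight of ten or more of these steps. For this step the sum is 25.7 kcal/mol and the barrier at ωB97M-V/def2-TZVP 25.8 kcal/mol: 0.1 kcal/mol apart, within the allowance.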